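`COC(=O)[C@:1]12C[C@](C)(CO)[C@H:7]([CH:2]=[N:5]1)[N:9]=[N:8]2`

The ester group sits on C1, which also carries a methylene carbon, N5 and N8. C7 carries one hydrogen and is bonded to the quaternary carbon with the methyl and the hydroxymethyl group; the methylene carbon links that quaternary carbon to C1. C2-N5 is drawn double, and so is N8-N9, the bridge of two nitrogens between C1 and C7.

The whole step as drawn: `COC(=O)[C@:1]12C[C@](C)(CO)[C@H:7]([CH:2]=[N:5]1)[N:9]=[N:8]2>>COC(=O)[C:1]1=[N:5][CH:2]=[CH:7][C@@](C)(CO)C1.[N:9]#[N:8]`.

As drawn, from left to right, this step is a retro-Diels-Alder loss of dinitrogen from the bicyclic adduct of an azine and an alkene.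

Two bonds break, C1-N8 and N9-C7. Reading the drawings, C1-N5 rises to a double bond, C7-C2 rises to a double bond and C2-N5 drops to a single bond, while N8-N9 ends as the triple bond of dinitrogen. The organic product is a six-membered ring with the ester group on it.

Note to self: one saddle point, several correct numbers for its barrier. How high is it? From which starting point is the count made? What happens to the number when the level changes, and when the medium changes?

For these notes, energies are given in electronic energy at ωB97M-V/def2-TZVP//B3LYP-D3(BJ)/def2-SVP in the gas phase, unless something else is named, and a barrier is counted from the reactant at its lowest located minimum. For this loss of dinitrogen the calculation finds a barrier of 10.1 kcal/mol in electronic energy above the reactant at its lowest located minimum at ωB97M-V/def2-TZVP//B3LYP-D3(BJ)/def2-SVP in the gas phase.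

The same saddle point also shows a barrier of 8.1 kcal/mol in electronic energy above the minimum at the reactant end of the path at ωB97M-V/def2-TZVP//B3LYP-D3(BJ)/def2-SVP in the gas phase.

Now the level, with the geometries kept. On the geometries optimised at B3LYP-D3(BJ)/def2-SVP, the saddle point's and those of the minima on both sides, the barrier in electronic energy above the reactant at its lowest located minimum in the gas phase comes to 5.2 kcal/mol at B3LYP-D3(BJ)/def2-SVP, 4.9 kcal/mol at B3LYP-D3(BJ)/def2-TZVP, 10.3 kcal/mol at ωB97X-D/def2-SVP and 10.1 kcal/mol at ωB97M-V/def2-TZVP. Taking the level of the geometry as reference, in electronic energy in the gas phase, the change from B3LYP-D3(BJ)/def2-SVP to B3LYP-D3(BJ)/def2-TZVP//B3LYP-D3(BJ)/def2-SVP moves the barrier, counted from the reactant at its lowest located minimum, by 0.3 kcal/mol, which counts as about the same. For the second comparison, in electronic energy in the gas phase, the change from B3LYP-D3(BJ)/def2-SVP to ωB97X-D/def2-SVP//B3LYP-D3(BJ)/def2-SVP raises the barrier, counted from the reactant at its lowest located minimum, by 5.1 kcal/mol.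

The medium comes last, with two continuum models for each of two solvents. For the first solvent, going from the gas phase to a conductor-like polarizable continuum model of acetonitrile at B3LYP-D3(BJ)/def2-SVP, in electronic energy, raises the barrier, counted from the reactant at its lowest located minimum, by 1.7 kcal/mol, and going from the gas phase to the SMD (solvation model based on density) continuum model of acetonitrile at B3LYP-D3(BJ)/def2-SVP, in electronic energy, raises the barrier, counted from the reactant at its lowest located minimum, by 1.9 kcal/mol. For the other solvent, going from the gas phase to a conductor-like polarizable continuum model of toluene at B3LYP-D3(BJ)/def2-SVP, in electronic energy, moves the barrier, counted from the reactant at its lowest located minimum, by 1.0 kcal/mol, which counts as about the same, and going from the gas phase to the SMD (solvation model based on density) continuum model of toluene at B3LYP-D3(BJ)/def2-SVP, in electronic energy, moves the barrier, counted from the reactant at its lowest located minimum, by 0.9 kcal/mol, which counts as about the same.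

Where does the step lead? The step has a -40.6 kcal/mol reaction energy in electronic energy between the minima at the two ends of the path at ωB97M-V/def2-TZVP//B3LYP-D3(BJ)/def2-SVP in the gas phase. It also shows a -38.4 kcal/mol reaction energy in electronic energy between the minima at the two ends of the path at B3LYP-D3(BJ)/def2-SVP in the gas phase.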